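Note to self: read the drawing before touching any numbers. The step is `CC/[N:9]=[C:1](\C)[CH-:2][N+:7]#[C:4]c1cccc(C#N)c1>>CC[n:9]1[c:1](C)[cH:2][n:7][c:4]1-c1cccc(C#N)c1`. N9 carries an ethyl group and is double-bonded to C1. C1 carries a methyl group and is bonded to C2, the carbon with one hydrogen and the formal negative charge. C2 is bonded to N7, which has the formal positive charge and a triple bond to C4. C4 carries a phenyl ring with a cyano group meta to that link.

The step drawn here, read from left to right, is a ring closure of a C-imidoyl nitrile ylide to an imidazole.

One bond forms, C4-N9, and it closes the ring; no bond breaks. The product's ring has five members. Three drawn bonds also need watching: C4-N7 is triple in the reactant, C1-N9 is double and C2-C1 is single, and all three are ring bonds in the product.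

For the next part, by bond order is meant the Wiberg bond order in the IAO basis, by charge the IAO charge, at B3LYP-D3(BJ)/def2-SVP. How long is the new bond at the saddle point, how far has it come, and where do the other three bonds stand? The transition state has C4-N9 at 2.80 Å at the transition state and a C4-N9 bond order of 0.11. For comparison, the calculation has C4-N9 at 1.39 Å at the product end of the path. C4-N9 has covered 3% of the way to its product bond order at the transition state. The same optimised structure has a C4-N7 bond order of 2.20, a C1-N9 bond order of 1.71 and a C2-C1 bond order of 1.15. The saddle point is early.

What happens to the charges on the two atoms being joined? The carbon end has a charge of 0.03 e on C4 at the reactant end of the path and a charge of 0.17 e on C4 at the transition state. The nitrogen end has a charge of -0.33 e on N9 at the reactant end of the path and a charge of -0.36 e on N9 at the transition state.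

Now the energies: how high is the climb, and where does the step end? Unless the sentence names something else, read every energy as electronic energy at ωB97X-D/def2-SVP on geometries from B3LYP-D3(BJ)/def2-SVP in the gas phase and every barrier as measured from the reactant at its lowest located minimum. The calculation gives a 2.7 kcal/mol barrier in electronic energy above the reactant at its lowest located minimum at ωB97X-D/def2-SVP//B3LYP-D3(BJ)/def2-SVP in the gas phase. The path closes with a -69.7 kcal/mol reaction energy in electronic energy between the reactant and the product, each at its lowest located minimum at ωB97X-D/def2-SVP//B3LYP-D3(BJ)/def2-SVP in the gas phase.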